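Which bonds have to be made and broken in `Clc1ccc([C:4]#[N+:9][S-:6])cc1.[CH:7]#[CH:1]>>Clc1ccc(-[c:4]2[n:9][s:6][cH:1][cH:7]2)cc1`, and what does the barrier of this step come to?

Two bonds have to be made, C4-C7 and S6-C1, and none has to break outright. As drawn, from left to right, this step is a 1,3-dipolar cycloaddition of a nitrile sulfide to an alkyne. The bonds C4-N9 and C7-C1 stay in place from left to right, yet each is drawn as a triple bond on the left and as a ring bond on the right.

Take the structures one at a time. The larger reactant, `[S-:6][N+:9]#[C:4]c1ccc(Cl)cc1`, holds a chain of three atoms: C4, N9 and S6. A triple bond joins C4 to N9, and a single bond joins N9 to S6. N9 carries a formal positive charge and S6 a formal negative charge. S6 stands at the end of the chain and bears nothing else, and N9 has no substituent of its own. C4, at the other end, carries a benzene ring, and that ring has a chlorine on the carbon opposite the point of attachment.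

The other reactant is acetylene, `[CH:7]#[CH:1]`. Each of its carbons bears one hydrogen and nothing else, so only the labels C7 and C1 tell its two ends apart as drawn. C7 is the end that bonds to C4, and C1 is the end that bonds to S6.

The product, `Clc1ccc(-[c:4]2[cH:7][cH:1][s:6][n:9]2)cc1`, holds a new five-membered ring of three carbons, one nitrogen and one sulfur, with the nitrogen and the sulfur adjacent. In that ring C4 still bears the chlorophenyl group, C7 and C1 each still bear their hydrogen, and the formal charges on N9 and S6 are gone.

Gas phase, electronic energies, barriers from the separated molecules; the geometries come from B3LYP-D3(BJ)/def2-SVP. Between M06-2X/def2-TZVP and ωB97M-V/def2-TZVP this step's barrier moves by -1.4 kcal/mol: from 11.5 kcal/mol to 10.1 kcal/mol. Eight of ten of the 298 steps of its class computed alike show a move between -2.5 kcal/mol and -1.2 kcal/mol, with a median of -1.8 kcal/mol: this step lies inside that span. Add the class's median to a barrier at M06-2X/def2-TZVP: in eight of ten or more of these steps the sum lay within 0.7 kcal/mol of the barrier at ωB97M-V/def2-TZVP; on a next step of the class allow for as much. On this step itself 11.5 kcal/mol with the median added gives 9.7 kcal/mol, 0.4 kcal/mol from the 10.1 kcal/mol at ωB97M-V/def2-TZVP: within that allowance.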